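The forecaster had the structures, the list of bonds that change, the level and the medium, and nothing else: no energy, no length and no charge from the calculation. As a synthetic chemist I start where that reader started, with the drawing. The step as drawn is `CC(O)[C:1](=[CH2:5])[CH2:8][O:3]N.[H][H]>>CC(O)[C:1]([CH3:5])=[CH2:8].N[OH:3]`. Partner A is `[H][H]`, which bears Ha and Hb, and partner B is `[CH2:5]=[C:1]([CH2:8][O:3]N)C(C)O`, which bears C1, O3, C5 and C8.

Read it like any bench equation. Hb ends on C5 and Ha ends on O3, so C5-Hb forms and O3-Ha forms. Hb-Ha breaks and C8-O3 breaks. C5-C1 drops to a single bond and C1-C8 rises to a double bond. The products are the alkene `[CH2:8]=[C:1]([CH3:5])C(C)O`, which keeps its hydroxyl group, and the small molecule `N[OH:3]`. The atoms Ha, Hb, C5, C1, C8 and O3 make up a ring of six atoms at the transition state.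

The forecaster pictured a cyclic transfer, with partner A handing one hydrogen to each end of the chain. The forecaster reasoned that partner A was a poor partner for such a step because its sigma bond was strong and nonpolar. Breaking that bond between a carbon end and an oxygen end should demand considerable reorganisation. The forecaster thought that the aminooxy group on C8 would help somewhat as a leaving group. The forecaster judged that the carbon bearing the hydroxyl group would hardly change the barrier. The forecaster judged these points enough to name a figure for the barrier. At the transition state Hb-Ha should be stretched, and O3-Ha should still be long. The forecaster guessed a figure for each of these two lengths. The forecaster concluded that bond breaking and bond forming would be roughly balanced, and that the transition state would sit centrally on the path.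

The calculation takes over here. What follows is electronic energy at ωB97M-V/def2-TZVP on geometries from B3LYP-D3(BJ)/def2-SVP in the gas phase wherever nothing else is named, with each barrier counted from the complex of the two partners. The climb is the first thing a chemist asks about. In the calculation, with the saddle point and the minima on both sides kept as optimised at B3LYP-D3(BJ)/def2-SVP, the barrier in electronic energy above the complex of the two partners in the gas phase comes to 59.8 kcal/mol at B3LYP-D3(BJ)/def2-SVP, 72.1 kcal/mol at M06-2X/def2-TZVP and 69.7 kcal/mol at ωB97M-V/def2-TZVP. The blind forecast of 45.0 kcal/mol for the barrier in electronic energy above the complex of the two partners at ωB97M-V/def2-TZVP//B3LYP-D3(BJ)/def2-SVP in the gas phase lies 24.7 kcal/mol under the calculated value.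

How is the cost of reaching the saddle point shared between the two molecules? Bending each one into its saddle shape gives this balance: the electronic distortion energy of partner A at B3LYP-D3(BJ)/def2-SVP in the gas phase, 9.3 kcal/mol, is smaller than that of partner B, 44.1 kcal/mol. Beside that stands an electronic interaction energy of 4.1 kcal/mol between the two distorted partners at the transition state at B3LYP-D3(BJ)/def2-SVP in the gas phase. Over the whole step, the computed balance is a reaction energy in electronic energy between the minima at the two ends of the path at ωB97M-V/def2-TZVP//B3LYP-D3(BJ)/def2-SVP in the gas phase that comes to -28.6 kcal/mol. On the frontier orbitals, the gap from the HOMO of partner A to the LUMO of partner B at B3LYP-D3(BJ)/def2-SVP, 11.4 eV, is larger than the gap from the HOMO of partner B to the LUMO of partner A at B3LYP-D3(BJ)/def2-SVP, 8.6 eV.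

Now to the saddle point itself, which the calculation locates with a single imaginary frequency of 1454i cm-1. Which bonds carry that motion? Of the stretching of the four forming and breaking bonds in the imaginary mode, O3-Ha makes up 37%, while of the stretching of the four forming and breaking bonds in the imaginary mode, C8-O3 makes up 1%.

Take the bond of partner A. The path sets out with Hb-Ha measuring 0.76 Å at the reactant end of the path, and the saddle structure then has Hb-Ha measuring 0.94 Å at the transition state. The forecast of 1.00 Å for Hb-Ha is 0.06 Å longer than the calculated value and counts as a hit.

On the oxygen side, the finished product has O3-Ha measuring 0.98 Å at the product end of the path, and the saddle structure has O3-Ha measuring 1.38 Å at the transition state. The forecast of 1.30 Å for O3-Ha is 0.08 Å shorter than the calculated value and counts as a hit.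

The carbon end of the transfer shows C5-Hb measuring 1.10 Å at the product end of the path, against C5-Hb measuring 1.70 Å at the transition state. The carbon-oxygen bond under cleavage has C8-O3 measuring 1.43 Å at the reactant end of the path and then C8-O3 measuring 2.05 Å at the transition state.

Lengths give only part of the story, and electrons come next. Bond orders are Wiberg bond orders in the IAO basis and charges are IAO charges, at B3LYP-D3(BJ)/def2-SVP. The hydrogen headed for oxygen begins with Ha with a charge of 0.01 e at the reactant end of the path, and the saddle structure has Ha with a charge of 0.17 e at the transition state. The hydrogen headed for carbon begins with Hb with a charge of -0.02 e at the reactant end of the path, and the saddle structure has Hb with a charge of -0.13 e at the transition state. The oxygen atom itself starts with O3 with a charge of -0.32 e at the reactant end of the path and then carries O3 with a charge of -0.40 e at the transition state. Between the two molecules, partner A has given up 0.04 e of charge at the transition state, and partner B has taken up 0.04 e of charge at the transition state.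

Among the bonds of the ring, the bond order of Hb-Ha at the transition state, 0.53, is larger than that of C8-O3, 0.38, and the bond order of O3-Ha at the transition state, 0.36, is larger than that of C5-Hb, 0.28. Along the path the bonds change in one stage. Of the bonds being made, C5-Hb has covered 30% of the way to its product bond order at the transition state, and O3-Ha has covered 43% of the way to its product bond order. Hb-Ha has covered 46% of the way to its product bond order, and C8-O3 has covered 61% of the way to its product bond order. Across the ring, the four forming and breaking bonds have made 45% of their change in bond order on average. On the position of the saddle point, the blind forecast that the transition state would be central holds: the saddle point is central.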